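Look at the reactant before anything else: `[H]/N=[CH:9]\[NH:2]C[CH:7]=O`. What sits on the reacting atoms? N2 is an amine nitrogen that carries one hydrogen and stands between two carbons: on one side C9, which is doubly bonded to an imine nitrogen, on the other a methylene carbon. That methylene carbon is bonded to C7, the aldehyde carbon, and C7 carries a doubly bonded oxygen and the hydrogen H7.

Now set the products beside it: `O=[C:7]1C[NH:2]1` and `N=[CH2:9]`. Which bonds have to change? Four of them. C9-H7 forms and N2-C7 forms. C7-H7 breaks and N2-C9 breaks. The new N2-C7 bond closes a ring of three atoms, made of N2, the methylene carbon and C7, with the carbonyl oxygen still on C7. The other fragment keeps C9 and its imine nitrogen and takes H7 with it. You can also count the reacting atoms themselves: N2, C9, H7 and C7 form a ring of four atoms at the transition state.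

What would you guess with nothing but these drawings? The forecaster reasoned that H7 would go to C9 as a hydride. It reasoned that C7 would turn acylium-like on giving up that hydrogen, and that the lone pair on N2 would capture it. The forecaster thought the hydrogen transfer should be the more developed of the two events, and it pictured H7 sitting roughly between C7 and C9 with a stretched new bond. The closure of nitrogen onto the carbonyl carbon was expected to remain long at the saddle point. For the barrier, the forecaster argued that the small carbonyl-bearing ring would be costly to make, and that the cleavage of the amidine carbon-nitrogen bond would go uncompensated until the ring had closed.

Now the geometry. The saddle point of the calculation shows C9-H7 at 1.29 Å and N2-C7 at 1.61 Å and C7-H7 at 1.48 Å and N2-C9 at 1.79 Å at the transition state. On the new bond to hydrogen, the forecast of 1.38 Å for C9-H7 came out 0.09 Å too long, which counts as a hit. On the ring-closing bond, the forecast of 1.95 Å for N2-C7 came out 0.34 Å too long.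

How far has each bond come? A word on terms: by bond order is meant the Wiberg bond order in the IAO basis, by charge the IAO charge, at B3LYP-D3(BJ)/def2-SVP on the data set's geometries. For the two forming bonds the calculation gives these shares: C9-H7 has made 58% of its change in bond order at the transition state, and N2-C7 has made 56% of its change in bond order. For the two breaking bonds: C7-H7 has made 65% of its change in bond order, and N2-C9 has made 57% of its change in bond order. On the two bonds at C9, C9-H7 and N2-C9 are about equally far along at the transition state. On the comparison of the two forming bonds, the blind forecast that C9-H7 would be further along than N2-C7 at the transition state stays open: the calculation does not settle it. On where the saddle point stands between the two sides, the transition state is central.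

Does H7 look like a hydride there? The calculation gives a charge of 0.06 e on H7 at the transition state and a charge of 0.38 e on C7.

Only now do you need energies, and here is the convention: what follows is electronic energy at B3LYP-D3/TZVP in the gas phase wherever nothing else is named, with each barrier counted from the reactant as the data set optimised it on its own. The energies are the RGD1 data set's own, at B3LYP-D3/TZVP; the set assigned the saddle point to this reaction with a trained classifier and reports no path followed from it at a DFT level; bond orders and charges are ours, at B3LYP-D3(BJ)/def2-SVP on the data set's geometries. How high is the climb? The calculation gives a 100.9 kcal/mol barrier in electronic energy at B3LYP-D3/TZVP in the gas phase (above the reactant as the data set optimised it on its own). Against that number, the blind forecast of 58.0 kcal/mol for the barrier in electronic energy at B3LYP-D3/TZVP in the gas phase (above the reactant as the data set optimised it on its own) came out 42.9 kcal/mol too low. How do the two sides compare? The calculation gives a reaction energy of 45.8 kcal/mol in electronic energy at B3LYP-D3/TZVP in the gas phase (between the molecules of the two sides, each as the data set optimised it on its own). And for the way back, the calculation gives a reverse barrier of 55.1 kcal/mol in electronic energy at B3LYP-D3/TZVP in the gas phase (above the separate products, each as the data set optimised it on its own).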